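`COc1ccc([C:4]2=[C:1](Cl)[CH2:8][C:6](=[O:5])[CH2:3]2)cc1`

C8-C6 and C3-C6 are the two bonds that have to be broken, and no pair of atoms that is unconnected in the reactant has to be joined, in the reaction `COc1ccc([C:4]2=[C:1](Cl)[CH2:8][C:6](=[O:5])[CH2:3]2)cc1>>COc1ccc([C:4]([C:1](Cl)=[CH2:8])=[CH2:3])cc1.[C-:6]#[O+:5]`. As drawn, from left to right, this step is a cheletropic loss of carbon monoxide from a cyclic ketone to a diene.

The reactant `COc1ccc([C:4]2=[C:1](Cl)[CH2:8][C:6](=[O:5])[CH2:3]2)cc1` has a five-membered carbon ring made up of C4, C1, C8, C6 and C3, with the ketone at C6 and one ring double bond between C1 and C4. C6 carries O5 as its carbonyl oxygen, and its two remaining bonds run to the methylene carbons C8 and C3. C8 is joined on its other side to C1, and C3 to C4. C1 bears a chlorine atom. C4 bears a para-methoxyphenyl group, attached through a carbon of the benzene ring. C8 therefore stands next to the chlorine-bearing carbon and C3 next to the aryl-bearing carbon, and the two bonds to C6 are different bonds as drawn.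

C6 departs from the ring with O5: C8-C6 breaks and C3-C6 breaks. The double bond C6-O5 of the ketone is drawn in carbon monoxide as a triple bond, with a negative formal charge on C6 and a positive one on O5. In the chain of C3, C4, C1 and C8, C8-C1 rises to a double bond, C4-C3 rises to a double bond, and C1-C4 drops to a single bond. The open-chain diene `[CH2:8]=[C:1](Cl)[C:4](=[CH2:3])c1ccc(OC)cc1` has terminal methylene groups at C8 and C3, with the chlorine still on C1 and the aryl group still on C4. No hydrogen changes its carbon, and the methoxy group and the benzene ring stand outside the bond changes as drawn.

In this class one molecule passes through the saddle point; level, geometries and harmonic frequencies: B3LYP-D3(BJ)/def2-SVP, gas phase; both barriers count from the reactant at its lowest located minimum. Zero-point energy is what a molecule's vibrations keep at absolute zero; a barrier takes in its change from starting point to saddle point. This reaction's barrier: 57.2 kcal/mol in electronic energy, 54.4 kcal/mol with zero-point energy; the correction is -2.8 kcal/mol. 383 reactions counted for the class: a median correction of -2.5 kcal/mol, four in five between -2.8 kcal/mol and -2.3 kcal/mol. For a further reaction of the class: its electronic barrier less 2.5 kcal/mol, margin 0.3 kcal/mol: enough in at least four of five counted reactions. 57.2 kcal/mol less 2.5 kcal/mol leaves 54.7 kcal/mol; computed: 54.4 kcal/mol; the gap, 0.3 kcal/mol, lies inside the margin.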